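Question: which bonds change when these two molecules combine, and what barrier does the step have?

In `c1ccc([C:1]([CH:2]=[C:4]=[O:9])=[O:5])cc1` a phenyl ring sits on the carbonyl carbon C1, whose oxygen is O5. C1 is joined to C2, a carbon with one hydrogen, and C2 is joined to the ketene carbon C4, which carries O9 and no hydrogen. In `CCO[C:8]#[CH:3]` an ethoxy group sits on the alkyne carbon C8, and the other alkyne carbon, C3, carries one hydrogen. The reaction as drawn is `c1ccc([C:1]([CH:2]=[C:4]=[O:9])=[O:5])cc1.CCO[C:8]#[CH:3]>>CCO[c:8]1[o:5][c:1](-c2ccccc2)[cH:2][c:4](=[O:9])[cH:3]1`. The step drawn here, read from left to right, is a [4+2] cycloaddition of an alpha-oxoketene with an alkyne to a 4H-pyran-4-one.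

Two bonds form. O5 bonds to the ethoxy-bearing carbon C8, and O5-C8 is a new bond. The ketene carbon C4 bonds to the terminal alkyne carbon C3, and C4-C3 is a new bond. These two new bonds close a six-membered ring of O5, C1, C2, C4, C3 and C8. O5-C1, a double bond in the reactant, drops to a single bond. C1-C2 rises to a double bond. C2-C4, the double bond of the ketene, drops to a single bond. The triple bond C8-C3 of the alkyne drops to a double bond. C4 is the ring's carbonyl carbon, flanked by C2 and C3, and O5 is the ring oxygen, flanked by C1 and C8.

The level is B3LYP-D3(BJ)/def2-SVP throughout, and the kind of energy is electronic; each barrier stands above the separated molecules; the geometries are those optimised in the gas phase, and a solvent model enters by single-point energies on them. For this step the calculation gives a barrier of 2.1 kcal/mol in the gas phase and of 5.5 kcal/mol in a conductor-like polarizable continuum model of acetonitrile, and the shift is +3.4 kcal/mol. With 277 steps of this class counted, the same change of medium shifts the barrier by +2.6 kcal/mol in the median, and by +1.4 kcal/mol to +3.3 kcal/mol in eight of ten; this step is one of the counted; it lies above that span. As for a further step of this class, the class's rule gives that step's barrier in the conductor-like model of acetonitrile as the one in the gas phase plus 2.6 kcal/mol, the margin being 1.2 kcal/mol, the farthest that the span runs from its median; such a margin leaves the continuum model's own error aside. Worked through for this step, 2.1 kcal/mol plus 2.6 kcal/mol equals 4.7 kcal/mol; the calculation in the conductor-like model of acetonitrile gives 5.5 kcal/mol; the two lie 0.8 kcal/mol apart, inside the margin; had nothing been added, 3.4 kcal/mol would lie between the two; a step past the span's end nearer the median may still be inside the margin, which goes by the longer side.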